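`C[C:1](=O)[O:2]/[C:7](C)=[N:4]/c1cccc(Cl)c1`

N4-C1 has to form and O2-C1 has to break in this reaction: `C[C:1](=O)[O:2]/[C:7](C)=[N:4]/c1cccc(Cl)c1>>C[C:1](=O)[N:4](c1cccc(Cl)c1)[C:7](C)=[O:2]`. As drawn, from left to right, this step is a Mumm rearrangement.

The reactant is an open chain with a benzene ring at one end. Read from the left, C1 is an acetyl carbon: it carries a methyl group, a doubly bonded oxygen and a single bond to O2. O2 is the bridge, with single bonds to C1 and to C7. C7 carries a second methyl group and is double-bonded to N4. N4 has two neighbours as drawn, C7 and the benzene ring, and it bears no hydrogen. The ring has a chlorine at a meta position, counted from the carbon bonded to N4. No atom in the reactant or the product carries a formal charge.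

O2 and N4 are both bonded to C7, so C1 passes from one neighbour of C7 to the other, and it takes its methyl group and its doubly bonded oxygen along unchanged. N4-C1 forms and O2-C1 breaks. C7-O2 rises to a double bond, and C7-N4 drops to a single bond.

In the product, N4 has three carbon neighbours: C1, C7 and the ring carbon. O2 is now a carbonyl oxygen on C7, so N4 bears two acetyl groups and the chlorophenyl ring.

Counted from the reactant at its lowest located minimum: electronic energies, gas phase, geometries from B3LYP-D3(BJ)/def2-SVP throughout. -0.9 kcal/mol: by so much this step's barrier moves from B3LYP/def2-SVP, 18.6 kcal/mol, to B3LYP-D3(BJ)/def2-SVP, 17.7 kcal/mol. Eight of ten of the 96 steps of its class computed alike show a move between -1.9 kcal/mol and +0.3 kcal/mol, with a median of -0.9 kcal/mol: this step lies inside that span. A next step of this class computed alike: its barrier at B3LYP/def2-SVP plus the class's median, give or take 1.2 kcal/mol, is what to expect at B3LYP-D3(BJ)/def2-SVP: it held in eight of ten or more of these steps. On this step itself 18.6 kcal/mol with the median added gives 17.7 kcal/mol, 0.0 kcal/mol from the 17.7 kcal/mol at B3LYP-D3(BJ)/def2-SVP: within that allowance; without the median added the miss is 0.9 kcal/mol; this step is itself among the 96 steps counted.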